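`C/[N:4]=[N+:2](\C)[N-:1]c1cccc(F)c1.C[C:8]#[CH:7]`

Which bonds have to be made here, and which have to be broken, among N1, N2, N4, C7 and C8? Read them off the reaction as drawn: `C/[N:4]=[N+:2](\C)[N-:1]c1cccc(F)c1.C[C:8]#[CH:7]>>C[N:4]1[N:2](C)[N:1](c2cccc(F)c2)[C:8](C)=[CH:7]1`. The step drawn here, read from left to right, is a 1,3-dipolar cycloaddition of an azimine to an alkyne.

Two bonds have to be made: N4-C7 and N1-C8. And broken? No bond is lost outright; what you read off the drawing is bonds giving up order. N4-N2 is a double bond on the left and drops to a single bond on the right. C7-C8 is a triple bond in the alkyne and a double bond in the product. N2-N1 is drawn as a single bond on both sides.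

Now look at what sits at each reacting atom. The azimine `C/[N:4]=[N+:2](\C)[N-:1]c1cccc(F)c1` is a chain of three nitrogens. N4, at one end, carries a methyl group. N2, in the middle, carries a second methyl group and the formal positive charge. N1, at the other end, carries the formal negative charge and an aryl group, a phenyl ring with fluorine meta to N1. What about the alkyne `[CH:7]#[C:8]C`? It is a terminal one: C7 bears a hydrogen, and C8 bears a methyl group.

Which end meets which? As drawn, the methyl-bearing N4 goes to the hydrogen-bearing C7, and the aryl-bearing N1 goes to the methyl-bearing C8. The product `C[C:8]1=[CH:7][N:4](C)[N:2](C)[N:1]1c1cccc(F)c1` holds a new five-membered ring, closed by N4-C7 and N1-C8, with its double bond between C7 and C8 and its formal charges gone.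

Electronic energies in the gas phase, barriers from the separated molecules; both levels on geometries from B3LYP-D3(BJ)/def2-SVP. This step's barrier reads 11.7 kcal/mol at B3LYP-D3(BJ)/def2-SVP and 16.3 kcal/mol at ωB97M-V/def2-TZVP, a move by +4.6 kcal/mol. Of its class 255 steps are computed alike: for them that move has a median of +6.0 kcal/mol, and eight of ten lie between +3.8 kcal/mol and +7.3 kcal/mol: this step lies inside that span. The barrier at B3LYP-D3(BJ)/def2-SVP with the class's median added came within 2.2 kcal/mol of the barrier at ωB97M-V/def2-TZVP in eight of ten or more of these steps: allow for as much on a next step of the class. For this step the sum is 17.7 kcal/mol and the barrier at ωB97M-V/def2-TZVP 16.3 kcal/mol: 1.4 kcal/mol apart, within the allowance.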